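Look at `CS(=O)(=O)[N:3]=[N+:9]=[N-:8].C[C:7](CO)=[CH2:6]>>CS(=O)(=O)[N:3]1[N:9]=[N:8][C@@:7](C)(CO)[CH2:6]1` and ask which groups sit on the reacting atoms. On the azide side, N3 carries the methanesulfonyl group, N9 is the central nitrogen with a formal plus charge, and N8 is the terminal nitrogen with a formal minus charge. On the alkene side, C6 is a bare methylene end, while C7 holds a methyl group and a hydroxymethyl group. What has to happen to these atoms? Two bonds form, N3-C6 and N8-C7. C6-C7 drops to a single bond, and so does N3-N9. The product has a ring of five atoms: N3, N9, N8, C7 and C6.

As drawn, from left to right, this step is a 1,3-dipolar cycloaddition of an azide to an alkene.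

Where was the geometry found? The saddle point and the minima on both sides were optimised at B3LYP-D3(BJ)/def2-SVP, and every other level here is a single point on those structures. So you have two questions. How high is the barrier at each level, and how far does each level stand from the geometry's own?

Unless the sentence names something else, read every energy as electronic energy at B3LYP-D3(BJ)/def2-SVP in the gas phase and every barrier as measured from the separated molecules. The geometry's own level gives a barrier of 12.1 kcal/mol above the separated molecules, in electronic energy at B3LYP-D3(BJ)/def2-SVP in the gas phase. Single points on the same basis set give a barrier of 12.8 kcal/mol above the separated molecules, in electronic energy at PBE0-D3(BJ)/def2-SVP//B3LYP-D3(BJ)/def2-SVP in the gas phase. Now take a pair of levels that share a functional and differ in basis set. One member of the pair gives a barrier of 16.7 kcal/mol above the separated molecules, in electronic energy at M06-2X/6-31G(d)//B3LYP-D3(BJ)/def2-SVP in the gas phase. The other gives a barrier of 23.1 kcal/mol above the separated molecules, in electronic energy at M06-2X/def2-TZVP//B3LYP-D3(BJ)/def2-SVP in the gas phase. The remaining level, with a functional and a basis set of its own, gives a barrier of 18.3 kcal/mol above the separated molecules, in electronic energy at ωB97X-D/6-311+G(d,p)//B3LYP-D3(BJ)/def2-SVP in the gas phase.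

And the two ends of the step? Take the levels in the same order. You start from a reaction energy of -31.4 kcal/mol between the separate, relaxed molecules of the two sides, in electronic energy at B3LYP-D3(BJ)/def2-SVP in the gas phase. Next comes a reaction energy of -38.8 kcal/mol between the separate, relaxed molecules of the two sides, in electronic energy at PBE0-D3(BJ)/def2-SVP//B3LYP-D3(BJ)/def2-SVP in the gas phase. The pair gives a reaction energy of -38.5 kcal/mol between the separate, relaxed molecules of the two sides, in electronic energy at M06-2X/6-31G(d)//B3LYP-D3(BJ)/def2-SVP in the gas phase, and then a reaction energy of -30.1 kcal/mol between the separate, relaxed molecules of the two sides, in electronic energy at M06-2X/def2-TZVP//B3LYP-D3(BJ)/def2-SVP in the gas phase. The remaining level gives a reaction energy of -35.0 kcal/mol between the separate, relaxed molecules of the two sides, in electronic energy at ωB97X-D/6-311+G(d,p)//B3LYP-D3(BJ)/def2-SVP in the gas phase.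

Now back to the barriers: how far does each single point stand from the geometry's own level? For the shared basis set, set against B3LYP-D3(BJ)/def2-SVP, PBE0-D3(BJ)/def2-SVP//B3LYP-D3(BJ)/def2-SVP moves the barrier, counted from the separated molecules, by 0.7 kcal/mol: the two values count as about the same; both barriers are in electronic energy in the gas phase. Within the pair, set against B3LYP-D3(BJ)/def2-SVP, M06-2X/6-31G(d)//B3LYP-D3(BJ)/def2-SVP raises the barrier, counted from the separated molecules, by 4.6 kcal/mol; both barriers are in electronic energy in the gas phase. For its other member, set against B3LYP-D3(BJ)/def2-SVP, M06-2X/def2-TZVP//B3LYP-D3(BJ)/def2-SVP raises the barrier, counted from the separated molecules, by 11.0 kcal/mol; both barriers are in electronic energy in the gas phase. For the remaining level, set against B3LYP-D3(BJ)/def2-SVP, ωB97X-D/6-311+G(d,p)//B3LYP-D3(BJ)/def2-SVP raises the barrier, counted from the separated molecules, by 6.2 kcal/mol; both barriers are in electronic energy in the gas phase.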